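Two bonds have to be made in `C/[N+:7]([CH2-:9])=[CH:8]/[C:1](C)=[O:6].CO[C:10]#[CH:3]>>CO[C:10]1=[CH:3][CH2:9][N:7](C)[C@H:8]1[C:1](C)=[O:6]`: C8-C10 and C9-C3. The step drawn here, read from left to right, is a 1,3-dipolar cycloaddition of an azomethine ylide to an alkyne.

Check the labels atom by atom. In `[CH2-:9]/[N+:7](C)=[CH:8]\[C:1](C)=[O:6]`, C9 is the methylene end with the formal negative charge, N7 carries the formal positive charge and a methyl group, and C8 carries the acetyl group through C1, with O6 as its carbonyl oxygen. In `[CH:3]#[C:10]OC`, C10 carries the methoxy group, C3 carries a hydrogen, and C10-C3 is a triple bond. The right-hand side, `CO[C:10]1=[CH:3][CH2:9][N:7](C)[C@H:8]1[C:1](C)=[O:6]`, holds a five-membered ring. Read round that ring by label: N7, C8, C10, C3, C9 and back to N7. C10-C3 is drawn there as a double bond, and N7-C8 has dropped from a double to a single bond. The drawing marks no bond as broken.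

The drawings leave open what the two new bonds cost and how they are timed. What follows is electronic energy at B3LYP-D3(BJ)/def2-SVP in the gas phase, with each barrier counted from the complex of the two partners, wherever nothing else is named. Bond orders are Wiberg bond orders in the IAO basis.

How far apart do C8 and C10 stand, and C9 and C3, near the reactant end? At 3% of the stretch of the path in which the bonds change, the electronic energy at B3LYP-D3(BJ)/def2-SVP in the gas phase is 7.4 kcal/mol above the complex of the two partners, with C8-C10 at 2.73 Å (bond order 0.06), C9-C3 at 2.79 Å (0.06).

Where does the transition state lie? The transition state is reached at 31% of the stretch of the path in which the bonds change. There the acetyl carbonyl group is s-cis to the reacting N7-C8 double bond.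

And how high is it? The calculation gives a barrier of 10.8 kcal/mol in electronic energy above the complex of the two partners at B3LYP-D3(BJ)/def2-SVP in the gas phase. Set beside it stands a barrier of 11.3 kcal/mol in electronic energy above the complex of the two partners at ωB97M-V/def2-TZVP//B3LYP-D3(BJ)/def2-SVP in the gas phase.

Is that saddle point early or late, judged by C8-C10 and C9-C3? At the transition state the two forming bonds stand, on average, at 21% of their change in bond order; under 40% counts as early and over 60% as late, so it is early; the per cent of the stretch measures something else, the place on the way.

Which of the two bonds has come further there? At the transition state, C9-C3 and C8-C10 are about equally far along.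

Do they change together, or one after the other? Along the path C9-C3 and C8-C10 change together.

Where exactly does each reach the middle of its change? C8-C10 reaches half of its change at 53% of the stretch of the path in which the bonds change, and C9-C3 reaches half of its change at 50% of that stretch. The path has a single stage.

Now C8-C10 and C9-C3 once more: what do they look like near the other end of the stretch? At 99% of the stretch of the path in which the bonds change, the electronic energy at B3LYP-D3(BJ)/def2-SVP in the gas phase is 54.3 kcal/mol below the complex of the two partners, with C8-C10 at 1.59 Å (bond order 0.91), C9-C3 at 1.58 Å (0.98). From the point at 99% of that stretch the energy has 13.0 kcal/mol yet to fall to the minimum at the product end of the path. The step as a whole has a reaction energy that comes to -67.3 kcal/mol in electronic energy between the minima at the two ends of the path at B3LYP-D3(BJ)/def2-SVP in the gas phase.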